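`C=CC[N:8]=[N+:7]=[N-:3].NC(=O)[CH:9]=[CH2:1]`

How much does the group on N8 matter when an azide closes a ring onto the alkene `C=CC(N)=O`, and which other quantities vary with it from member to member?

All twelve members run one reaction, written here for the allyl member as `C=CC[N:8]=[N+:7]=[N-:3].NC(=O)[CH:9]=[CH2:1]>>C=CC[N:8]1[N:7]=[N:3][C@@H:9](C(N)=O)[CH2:1]1`. Two bonds form: N8-C1 to the methylene end of the alkene, and N3-C9 to the carbon that bears the carboxamide group. N8-N7 and C1-C9 each drop to a single bond. The reacting atoms form a ring of five atoms at the transition state, and all twelve members share that size.

The alkene stays the same throughout. What varies is the group on N8, the azide nitrogen that takes up the methylene end, and the change therefore sits directly on a reacting atom. Three groups of members can be read off the drawings. In the first, a saturated carbon stands on N8: methyl `C[N:8]=[N+:7]=[N-:3]`, allyl `C=CC[N:8]=[N+:7]=[N-:3]`, methoxymethyl `COC[N:8]=[N+:7]=[N-:3]`, isopropyl `CC(C)[N:8]=[N+:7]=[N-:3]` and tert-butyl `CC(C)(C)[N:8]=[N+:7]=[N-:3]`, the last two branched at that carbon. In the second, a doubly bonded carbon stands there, and vinyl `C=C[N:8]=[N+:7]=[N-:3]` is alone in this group. In the third, N8 is bonded to a benzene ring that carries halogen. In 3-fluorophenyl `[N-:3]=[N+:7]=[N:8]c1cccc(F)c1`, 4-fluorophenyl `[N-:3]=[N+:7]=[N:8]c1ccc(F)cc1`, 3-chlorophenyl `[N-:3]=[N+:7]=[N:8]c1cccc(Cl)c1` and 4-chlorophenyl `[N-:3]=[N+:7]=[N:8]c1ccc(Cl)cc1`, both ring carbons adjacent to the one holding N8 bear hydrogen. In 2-chlorophenyl `[N-]=[N+]=Nc1ccccc1Cl` the chlorine stands on one of those adjacent carbons, and pentafluorophenyl `[N-]=[N+]=Nc1c(F)c(F)c(F)c(F)c1F` has fluorine on both of them and on the other three.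

Does the height of the barrier divide along these three groups? For the energies that come now, energies are given in electronic energy at ωB97M-V/def2-TZVP//B3LYP-D3(BJ)/def2-SVP in the gas phase, unless something else is named, and a barrier is counted from the separated molecules. In rising order of the barrier in electronic energy above the separated molecules at ωB97M-V/def2-TZVP//B3LYP-D3(BJ)/def2-SVP in the gas phase: the isopropyl member, 13.4 kcal/mol, and the methoxymethyl member, 13.7 kcal/mol, and the allyl member, 13.8 kcal/mol, and the tert-butyl member, 13.9 kcal/mol, and the 2-chlorophenyl member, 14.0 kcal/mol, and the methyl member, 14.2 kcal/mol, and the pentafluorophenyl member, 14.3 kcal/mol, about the same; the 4-fluorophenyl member, 15.9 kcal/mol, and the 4-chlorophenyl member, 16.0 kcal/mol, and the 3-chlorophenyl member, 16.1 kcal/mol, and the 3-fluorophenyl member, 16.2 kcal/mol, and the vinyl member, 16.6 kcal/mol, about the same. The twelve values cover a range of 3.2 kcal/mol between the lowest and the highest value of the barrier in electronic energy above the separated molecules at ωB97M-V/def2-TZVP//B3LYP-D3(BJ)/def2-SVP in the gas phase in the series.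

Does the reaction energy vary with the barrier, group by group? Among the saturated carbons on N8, the calculation has a reaction energy for the isopropyl member of -32.6 kcal/mol in electronic energy between the separate, relaxed molecules of the two sides at ωB97M-V/def2-TZVP//B3LYP-D3(BJ)/def2-SVP in the gas phase. The doubly bonded carbon comes with a reaction energy for the vinyl member of -35.2 kcal/mol in electronic energy between the separate, relaxed molecules of the two sides at ωB97M-V/def2-TZVP//B3LYP-D3(BJ)/def2-SVP in the gas phase. Among the benzene rings stands a reaction energy for the pentafluorophenyl member of -32.0 kcal/mol in electronic energy between the separate, relaxed molecules of the two sides at ωB97M-V/def2-TZVP//B3LYP-D3(BJ)/def2-SVP in the gas phase.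

Turning from energies to the bonds themselves, bond orders are Wiberg bond orders in the IAO basis, at B3LYP-D3(BJ)/def2-SVP. The transition state is early in all twelve members. How evenly do the two new bonds develop there? With a saturated carbon on N8, the optimised structures give a synchronicity of 0.86 at the transition state of the isopropyl member, a synchronicity of 0.87 at the transition state of the methyl member and a synchronicity of 0.88 at the transition state of the methoxymethyl member. Beside these stand a synchronicity of 0.88 at the transition state of the allyl member and a synchronicity of 0.89 at the transition state of the tert-butyl member. The doubly bonded carbon brings a synchronicity of 0.93 at the transition state of the vinyl member. The benzene rings bring a synchronicity of 0.94 at the transition state of the 2-chlorophenyl member, a synchronicity of 0.96 at the transition state of the pentafluorophenyl member and a synchronicity of 0.94 at the transition state of the 4-chlorophenyl member. Their companions are a synchronicity of 0.94 at the transition state of the 3-fluorophenyl member, a synchronicity of 0.94 at the transition state of the 4-fluorophenyl member and a synchronicity of 0.94 at the transition state of the 3-chlorophenyl member.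

What do single bonds show in each kind of group? Among the benzene rings, N8-C1 and N3-C9 are about equally far along at the transition state of the pentafluorophenyl member. Among the saturated carbons, N8-C1 has made 41% of its change in bond order at the transition state of the isopropyl member, and N3-C9 has made 31% of its change in bond order.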